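Five reacting atoms form the ring in which the bonds change at the saddle point of `CC[N+:8](=[CH2:1])[O-:4].CO[C:5](C)=[CH2:2]>>CC[N:8]1[CH2:1][CH2:2][C@@:5](C)(OC)[O:4]1`. Round that ring run C1, C2, C5, O4 and N8, and back to C1. As drawn, from left to right, this step is a 1,3-dipolar cycloaddition of a nitrone to an alkene.

Which bonds must change? In `[CH2:1]=[N+:8]([O-:4])CC`, C1 is a methylene end double-bonded to N8, and N8 also carries O4 and an ethyl group. N8 bears the formal positive charge and O4 the formal negative one. In `[CH2:2]=[C:5](C)OC`, C2 is a methylene end double-bonded to C5, and C5 also carries a methyl group and a methoxy group. Two bonds form: C1-C2 and O4-C5. C1-N8 drops to a single bond, and C2-C5 drops to a single bond. The product `CC[N:8]1[CH2:1][CH2:2][C@@:5](C)(OC)[O:4]1` has N8 and O4 side by side in its ring, and the formal charges are gone.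

Where does the saddle point come from? It was optimised at B3LYP-D3(BJ)/def2-SVP, as were the minima on both sides, and it is the endo saddle point, with the methyl group as the reference group. The levels B3LYP/6-31G(d) and B3LYP-D3(BJ)/def2-TZVP are single points on those structures.

What does each single point do to the barrier? The setting, unless another is named: electronic energy, B3LYP-D3(BJ)/def2-SVP, the gas phase, with a barrier measured from the separated molecules. Take the two single points in turn. In electronic energy in the gas phase, the change from B3LYP-D3(BJ)/def2-SVP to B3LYP/6-31G(d)//B3LYP-D3(BJ)/def2-SVP raises the barrier, counted from the separated molecules, by 7.1 kcal/mol. Now the second one. In electronic energy in the gas phase, the change from B3LYP-D3(BJ)/def2-SVP to B3LYP-D3(BJ)/def2-TZVP//B3LYP-D3(BJ)/def2-SVP raises the barrier, counted from the separated molecules, by 4.9 kcal/mol.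

How high, then, is the barrier at each level? In the calculation, the step faces a barrier that comes to 9.6 kcal/mol in electronic energy above the separated molecules at B3LYP-D3(BJ)/def2-SVP in the gas phase. The first single point leaves it with a barrier that comes to 16.7 kcal/mol in electronic energy above the separated molecules at B3LYP/6-31G(d)//B3LYP-D3(BJ)/def2-SVP in the gas phase. The second single point leaves it with a barrier that comes to 14.5 kcal/mol in electronic energy above the separated molecules at B3LYP-D3(BJ)/def2-TZVP//B3LYP-D3(BJ)/def2-SVP in the gas phase.

What remains is the energy of the whole step, from the two reactants to the ring of the product. The optimised structures carry a -33.5 kcal/mol reaction energy in electronic energy between the separate, relaxed molecules of the two sides at B3LYP-D3(BJ)/def2-SVP in the gas phase. The first single point assigns the step a -28.7 kcal/mol reaction energy in electronic energy between the separate, relaxed molecules of the two sides at B3LYP/6-31G(d)//B3LYP-D3(BJ)/def2-SVP in the gas phase. The second single point assigns it a -25.7 kcal/mol reaction energy in electronic energy between the separate, relaxed molecules of the two sides at B3LYP-D3(BJ)/def2-TZVP//B3LYP-D3(BJ)/def2-SVP in the gas phase. Outside that comparison, ωB97M-V/def2-TZVP, which benchmarks usually find more accurate, gives this step a barrier of 15.1 kcal/mol and a reaction energy of -37.3 kcal/mol on the same geometries.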